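`C[C:7](=[CH2:4])[C:9](C)=[O:1].C1[CH:3]=[CH:8]1`

Methyl groups sit on C7 and on C9 of the heterodiene in `C[C:7](=[CH2:4])[C:9](C)=[O:1].C1[CH:3]=[CH:8]1>>C[C:7]1=[C:9](C)[O:1][C@@H:8]2C[C@@H:3]2[CH2:4]1`, while the alkene carbons C3 and C8 each carry one hydrogen and are bridged by a methylene group. As drawn, from left to right, this step is a hetero-Diels-Alder reaction of a heterodiene with an alkene.

What are the two molecules? The heterodiene `[CH2:4]=[C:7](C)[C:9](C)=[O:1]` is a ketone with a terminal methylene group. Its reacting chain runs C4, C7, C9, O1: the methylene carbon C4 is double-bonded to C7, C7 is single-bonded to the carbonyl carbon C9, and C9 is double-bonded to the oxygen O1. The alkene `[CH:8]1=[CH:3]C1` is cyclopropene, a three-membered ring with its double bond between C3 and C8. The third ring atom is the unlabelled methylene carbon.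

Which bonds are new? Two bonds form, and each joins an end of the heterodiene to one alkene carbon. C4-C3 forms at the carbon end of the chain, and O1-C8 forms at the oxygen end.

What becomes of the bonds already present? C4-C7 drops to a single bond. C9-O1 drops to a single bond. C3-C8 drops to a single bond and stays in the three-membered ring. C7-C9 rises to a double bond.

What does the product `C[C:7]1=[C:9](C)[O:1][C@@H:8]2C[C@@H:3]2[CH2:4]1` contain? It has a new six-membered ring of O1, C8, C3, C4, C7 and C9, fused to the three-membered ring along C3-C8. C8 now bears the oxygen and C3 bears the methylene carbon C4, each keeping its hydrogen. The two methyl groups now stand on the ends of the ring's carbon-carbon double bond.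

Both barriers are electronic energies in the gas phase, counted from the separated molecules, on geometries from B3LYP-D3(BJ)/def2-SVP. 15.6 kcal/mol at B3LYP/def2-SVP, 8.1 kcal/mol at B3LYP-D3(BJ)/def2-SVP: this step's barrier moves by -7.5 kcal/mol between the two. The 153 steps of its class computed alike show -7.4 kcal/mol in the median for that change, eight of ten between -8.5 kcal/mol and -6.5 kcal/mol: this step lies inside that span. Add the class's median to a barrier at B3LYP/def2-SVP: in eight of ten or more of these steps the sum lay within 1.1 kcal/mol of the barrier at B3LYP-D3(BJ)/def2-SVP; on a next step of the class allow for as much. For this step too the sum came within the allowance: 8.2 kcal/mol, 0.1 kcal/mol from its barrier at B3LYP-D3(BJ)/def2-SVP; with nothing added the two barriers lie 7.5 kcal/mol apart; this step is one of the 153 steps counted.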